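The problem concerns the addition of two enamines, `C/[CH:2]=[CH:9]/N.C=[CH:3][NH:1]C>>C=[CH:3][CH:2](C)[CH:9](N)[NH:1]C`, in which `C/[CH:2]=[CH:9]/N` and `C=[CH:3][NH:1]C` combine to the single product `C=[CH:3][CH:2](C)[CH:9](N)[NH:1]C`. How high is the barrier, and which of the two forming bonds, C3-C2 or N1-C9, stands further along at the transition state? On the convention of the answer: energies are given in electronic energy at B3LYP-D3/TZVP in the gas phase, unless something else is named, and a barrier is counted from the separate reactants, each as the data set optimised it on its own. The RGD1 data set reports no path followed from this saddle point at a DFT level; it assigned the saddle point to this reaction with a trained classifier; the energies, at B3LYP-D3/TZVP, are the set's own, and the bond orders and charges are ours, at B3LYP-D3(BJ)/def2-SVP on the set's geometries.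

The solution begins with the drawn structures. In the reactant `C=[CH:3][NH:1]C`, N1 carries a methyl group and is bonded to C3, which is part of a vinyl group. In the reactant `C/[CH:2]=[CH:9]/N`, C2 and C9 share a double bond, C2 bears a methyl group and C9 bears an amino group. In the product, C3 is bonded to C2 and N1 to C9. Two bonds form, C3-C2 and N1-C9, and one bond breaks, N1-C3. The double bond C9-C2 drops to a single bond. The reacting atoms C3, C2, C9 and N1 make up a ring of four atoms at the transition state. The vinyl group and the methylamino group thus add to the two ends of the other enamine's double bond.

A solver has then to ask what such an exchange costs and how the nitrogen is placed between its two carbon atoms. The forecaster reasoned that C2 would be pushed by the amino group on C9 and would therefore be the natural site for the new carbon-carbon bond. It reasoned that C9 should take on iminium-like character as C2 donates, and that this should invite the lone pair of N1. The forecaster mistook C3, which is vinylic, for an allylic carbon, and so thought that any deficiency at C3 would be spread over an allylic fragment. These features were expected to reduce the cost, but the forecaster judged that a four-centre transfer would demand bending and a partial loss of two bonds at once. The barrier was therefore expected to lie above that of common cycloadditions and below a homolytic limit. On the geometry, the forecaster pictured the nitrogen as roughly evenly shared between its two carbon atoms. It reasoned that the allylic support it had wrongly assumed at the leaving site should keep the breaking bond a little shorter than the forming one.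

For the height of the step the calculation gives a barrier of 57.1 kcal/mol in electronic energy at B3LYP-D3/TZVP in the gas phase (above the separate reactants, each as the data set optimised it on its own). On the barrier: the blind forecast of 38.0 kcal/mol for the barrier in electronic energy at B3LYP-D3/TZVP in the gas phase (above the separate reactants, each as the data set optimised it on its own) lies 19.1 kcal/mol under the calculated value. For the two sides the calculation gives a reaction energy in electronic energy at B3LYP-D3/TZVP in the gas phase (between the molecules of the two sides, each as the data set optimised it on its own) that comes to -13.2 kcal/mol. The way back accordingly faces a 70.2 kcal/mol reverse barrier in electronic energy at B3LYP-D3/TZVP in the gas phase (above the product as the data set optimised it on its own).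

The position of the nitrogen is the next question. The saddle point shows lengths of 1.61 Å for C3-C2 and 2.06 Å for N1-C9 and 1.54 Å for N1-C3 at the transition state. On the forming bond to nitrogen: the forecast of 2.15 Å for N1-C9 is 0.09 Å longer than the calculated value and counts as a hit. On the breaking bond: the forecast of 1.98 Å for N1-C3 is 0.44 Å longer than the calculated value.

What remains is how far each bond has changed, and for this a definition is needed: the charges are IAO charges and the bond orders are of Wiberg's kind, in the IAO basis, at B3LYP-D3(BJ)/def2-SVP on the data set's geometries. For the carbon-carbon bond the calculation finds that C3-C2 has made 84% of its change in bond order at the transition state. For the two bonds to nitrogen it finds that N1-C9 has made 39% of its change in bond order, and N1-C3 has made 29% of its change in bond order. The former double bond appears as C9-C2 with a bond order of 1.05. The calculation assigns a synchronicity of 0.67 at the transition state. On the two forming bonds: at the transition state, N1-C9 is less advanced than C3-C2.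

The answer: a barrier of 57.1 kcal/mol in electronic energy at B3LYP-D3/TZVP in the gas phase (above the separate reactants, each as the data set optimised it on its own); C3-C2 further along than N1-C9 at the transition state.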